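On seeing `[C@]1(CNc2cnc(cc2)Cl)([N:6](CC=C1)CCC[CH2:4][Br:7])C>>c1nc(Cl)ccc1NC[C@@]1(C)C=CC[N+:6]21CCC[CH2:4]2.[Br-:7]`, the forecaster reasoned that the lone pair of N6 should attack C4 from the side opposite Br7. As drawn, the step is a displacement of bromide by an amine of the same chain, which closes a ring. The reactant carries a four-carbon chain on N6, and that chain ends in C4 bearing Br7. In the product, two five-membered rings share one positively charged nitrogen, and bromide appears as an anion. N6-C4 forms and C4-Br7 breaks.

The forecaster reasoned that a neutral molecule would become a separated ion pair, and it expected this charge separation to cost energy. It reasoned that the carbon-bromine bond should be strongly stretched at the saddle point. Much of the charge should sit on bromide there, and the new nitrogen-carbon bond should remain clearly longer than its final length. The forecaster thought that bromide would help as a good leaving group. The forecaster judged that the chain should fold easily to close a five-membered ring, although it expected the tether to bend the attack somewhat away from a straight line. It expected the fully substituted ring carbon beside N6 to hinder the approach. A slightly less basic lone pair on N6 should count against the step too. The forecaster thought that the hydrogen on the side-arm amine could reach the departing bromide, and that attraction between the forming ammonium and bromide could ease the barrier. It reasoned that contacts inside the reactant might offset part of this gain.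

A neural network potential named OrbMol v2 gave energies and structures. Gas-phase electronic energy is meant, measured from the reactant-side minimum, except where stated. This step carries a 27.0 kcal/mol barrier. The blind guess of 22.0 kcal/mol for the barrier came out 5.0 kcal/mol too low. The ring closure comes with a -0.8 kcal/mol reaction energy, from the first minimum to the last, with the products together as an ion pair. The barrier comes from a single initial conformer.

Bond orders are Wiberg's, by GFN2-xTB. The saddle point has a bond order of 0.53 for C4-Br7 in the transition state and a bond order of 0.35 for N6-C4. For the breaking bond, the optimised reactant has C4-Br7 measuring 1.95 Å at the path's reactant end, and the saddle point shows a C4-Br7 length of 2.52 Å in the transition state. The guess of 2.55 Å for C4-Br7 turned out 0.03 Å too long. The forming bond appears in the optimised product as N6-C4 at 1.53 Å at the end of the path, and at the saddle point as N6-C4 at 2.01 Å at the saddle. The forecast of 2.05 Å for N6-C4 proved 0.04 Å too long. The potential imitates ωB97M-V/def2-TZVPD.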